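Question: in the step `[H]/N=[CH:2]/C=C.[H]/N=[CH:3]\[O:4]C>>C[OH:4].[H]/N=[CH:3]\[C:2](C=C)=N/[H]`, which bonds change between which atoms, and what margin does its barrier give for a further step of its class?

At the saddle point the reacting atoms C2, C3, O4 and H2 form a ring of four atoms. A class here gathers steps in which the same bonds change; in this step a carbon-carbon bond forms, a hydrogen-oxygen bond forms, a carbon-hydrogen bond breaks and a carbon-oxygen bond breaks; its fellow members are steps that start from two molecules, from a public data set, recomputed here. Of a structure only the changing bonds, and which of them have an atom in common, decide on membership; 10 non-hydrogen atoms is the largest member's size.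

The imine `[H]/N=[CH:2]/C=C` is an open chain of three carbons and one nitrogen. Its C2 is the imine carbon: it carries a double bond to a nitrogen that bears one hydrogen, a vinyl group, and the hydrogen H2. The other reactant, `[H]/N=[CH:3]\[O:4]C`, is a methyl imidate. Its C3 carries a hydrogen, a double bond to a nitrogen that bears one hydrogen, and O4, and O4 carries the methyl group. C2-H2 breaks and C3-O4 breaks. C3-C2 forms and O4-H2 forms. One product is methanol, `C[OH:4]`, in which O4 now bears the methyl group and the former H2. The other product, `[H]/N=[CH:3]\[C:2](C=C)=N/[H]`, is new in the link between two imine carbons: C3 now bears its hydrogen, its nitrogen and C2, and C2 bears its nitrogen, the vinyl group and C3.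

In this class two molecules meet at the saddle point; its barriers here are measured from the separated molecules, at B3LYP-D3(BJ)/def2-SVP, gas phase, on that level's own geometries and harmonic frequencies. The zero-point energy is the vibrational energy left at absolute zero; the saddle point's share less the starting point's is added to the electronic barrier. The electronic barrier of this step, 77.8 kcal/mol, becomes 73.6 kcal/mol with zero-point energy: the correction amounts to -4.2 kcal/mol. The class is counted over 71 steps: their median correction is -3.0 kcal/mol, and four in five of them fall between -4.0 kcal/mol and -2.1 kcal/mol; the step told here lies under that range. On a further step of the class take 3.0 kcal/mol off the electronic barrier and keep a margin of 1.0 kcal/mol: that held in at least four of five counted steps. The rule's answer for this step is 74.8 kcal/mol, the calculated barrier 73.6 kcal/mol; they part by 1.2 kcal/mol: outside the margin. B3LYP-D3(BJ)/def2-SVP puts this step's electronic barrier too low: on the same geometries ωB97M-V/def2-TZVP gives 85.0 kcal/mol.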